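Two bonds have to be made in `Fc1ccc([N:1]=[N+:5]=[N-:2])cc1.CC(=O)OCC[C:7]#[CH:9]>>CC(=O)OCC[c:7]1[n:1](-c2ccc(F)cc2)[n:5][n:2][cH:9]1`: N1-C7 and N2-C9. None has to be broken as drawn: N1-N5 and N5-N2 are double in the azide and remain ring bonds in the product, and C7-C9, triple in the alkyne, remains a ring bond too.

As drawn, from left to right, this step is a 1,3-dipolar cycloaddition of an azide to an alkyne.

Read the left side atom by atom. N1 carries the fluorophenyl ring and is joined to N5, the central nitrogen with the formal plus charge; N2 stands at the open end of that chain with the formal minus charge. C7 carries the two-carbon chain that leads to the ester group, and C9 is the alkyne end with its hydrogen. The product holds a five-membered ring of N1, N5, N2, C9 and C7, with the fluorophenyl ring on N1 and the chain to the ester group on C7. Each formal charge of the left side is gone from the right side.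

A drawing fixes which atoms are joined, and a careful reader grants it that much. Lengths and energies have to come from the calculation. The new ring needs the pairing of N1 with C7 and of N2 with C9, and those are the atoms to check along the path.

By bond order is meant the Wiberg bond order in the IAO basis. Unless something else is named, barriers are counted from the complex of the two partners and given in electronic energy, in the gas phase, at B3LYP-D3(BJ)/def2-SVP.

How far apart do N1 and C7 stand near the reactant end of the path, and N2 and C9? 3% of the way along the stretch of the path in which the bonds change, the electronic energy at B3LYP-D3(BJ)/def2-SVP in the gas phase lies 15.3 kcal/mol above the complex of the two partners; N1-C7 measures 2.51 Å (bond order 0.07), N2-C9 measures 2.44 Å (0.08).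

Where does the transition state lie? The transition state is reached at 30% of the stretch of the path in which the bonds change. And how far have the two forming bonds come there? The two forming bonds have made 23% of their change in bond order at the transition state, on average: by that measure (under 40% early, over 60% late) it is early; where it lies on the way, in per cent of the stretch, is another measure.

How high is that point? The calculation gives a barrier of 22.7 kcal/mol at B3LYP-D3(BJ)/def2-SVP in the gas phase, in electronic energy, above the complex of the two partners. Beside it stands a barrier of 26.9 kcal/mol at ωB97M-V/def2-TZVP//B3LYP-D3(BJ)/def2-SVP in the gas phase, in electronic energy, above the complex of the two partners. Along the path the bonds change in one stage.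

Now the atoms again: what lengths and bond orders do N1-C7 and N2-C9 show near the close of the stretch? 99% of the way along the stretch of the path in which the bonds change, the electronic energy at B3LYP-D3(BJ)/def2-SVP in the gas phase lies 48.7 kcal/mol below the complex of the two partners; N1-C7 measures 1.46 Å (bond order 1.15), N2-C9 measures 1.38 Å (1.28). The path goes on beyond the point at 99% of that stretch: the energy there is still 13.1 kcal/mol above the minimum at the product end of the path. The step as a whole comes out with a -61.8 kcal/mol reaction energy at B3LYP-D3(BJ)/def2-SVP in the gas phase, in electronic energy, between the minima at the two ends of the path.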